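In `CC(C)C[SiH2:6][CH2:8]/[CH:5]=[CH:1]/C>>CC(C)C[SiH2:6][C@H:1](C)[CH:5]=[CH2:8]`, the silicon atom Si6 of the reactant carries two hydrogens and an isobutyl group, and its remaining bond runs to the methylene carbon C8. C8 is joined to C5, and C5 stands in a double bond to C1, drawn (E); C5 bears one hydrogen, while C1 bears one hydrogen and a methyl group. This molecule is an allylsilane: the three carbons C8, C5 and C1 form the allyl unit, with silicon on one end and the methyl group on the other. Silicon migrates along this unit from C8 to C1: Si6-C1 forms and Si6-C8 breaks, C5-C1 drops to a single bond, and C8-C5 rises to a double bond. In the product, C1 is a stereocentre that bears Si6, and C8 is the terminal methylene carbon of a new vinyl group.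

41 reactions that we have computed ourselves make up a card (a summary in numbers, counted over reactions of one class) of this reaction's class: each is, as drawn, a 1,3-silyl shift of an allylsilane; without exception they start from an (E)-crotylsilane with two hydrogens and one further group on silicon, an allylsilane with an (E) group at position 3 and three hydrogens, or two methyl groups and one hydrogen on silicon, or an allylsilane with a (Z) group at position 3 and three hydrogens on silicon. The level is ωB97M-V/def2-TZVP//B3LYP-D3(BJ)/def2-SVP in the gas phase, the energies are electronic, and a barrier counts from the minimum at the reactant end of the path. The card's barriers have a median of 48.6 kcal/mol; eight of ten lie between 42.7 kcal/mol and 51.5 kcal/mol. The card's test on itself: each member is left out in turn and given the median of the others; the mean absolute error is 2.6 kcal/mol, and 54% of the estimates lie within two kcal/mol. The estimate for this reaction is 48.5 kcal/mol: the median of the members beside it. For this reaction the calculation gives a barrier of 48.6 kcal/mol. That lies inside the span of the card's middle eight tenths. By 0.1 kcal/mol the estimate is too low: a miss smaller than the card's mean error, 2.6 kcal/mol. At the saddle point, Si6-C1 measures 2.31 Å to 2.41 Å in eight of ten of the card's reactions, 2.35 Å by the card's estimate and 2.33 Å in the calculation; Si6-C8 measures 2.32 Å to 2.46 Å in eight of ten of the card's reactions, 2.35 Å by the card's estimate and 2.34 Å in the calculation.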